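Let us start with the left-hand structure on the board, `CO[C@H:8]1[C:7](=O)[CH:1]=[C:2]1[N+](=O)[O-]`. The molecule holds one four-membered ring. C7 is the carbonyl carbon of that ring, with its oxygen outside the ring. C8, right beside it, carries a methoxy group and a hydrogen, and it is drawn as a stereocentre. C2, the other ring neighbour of C8, carries the nitro group. C1 carries a hydrogen and stands between C2 and C7. C1 and C2 share the double bond of the ring. So the methoxy group and the nitro group stand on adjacent ring carbons, and the carbonyl carbon has the methoxy-bearing carbon on one side and C1 on the other.

Now the right-hand structure, `CO/[CH:8]=[C:2](\[N+](=O)[O-])[CH:1]=[C:7]=O`. The ring is gone, and the two sides hold the same atoms. The carbon chain runs from C8 through C2 and C1 to C7, and C7 ends it with its oxygen. The methoxy group stays on C8 and the nitro group stays on C2, and the stereocentre at C8 is gone as well. Reading the two drawings side by side, C7-C8 breaks. C7-C1 rises to a double bond, C2-C8 rises to a double bond, and C1-C2 drops to a single bond.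

The step drawn here, read from left to right, is an electrocyclic ring opening of a cyclobutenone to a vinylketene.

We will follow the one bond that breaks, and for that we need a convention: by bond order is meant the Wiberg bond order in the IAO basis. So the questions for the board are these. How long is C7-C8 at points along the path, and what bond order does it keep there? Where does the transition state lie? How high is it? And where does the step end up in energy?

We write one more convention beside the drawings: the level is B3LYP-D3(BJ)/def2-SVP in the gas phase and the energies are given in electronic energy, unless something else is named; a barrier is counted from the minimum at the reactant end of the path.

Let us stop on the way up and look at the ring bond joining the carbonyl carbon to the methoxy-bearing carbon: at 26% of the stretch of the path in which the bonds change the electronic energy at B3LYP-D3(BJ)/def2-SVP in the gas phase is 11.9 kcal/mol above the minimum at the reactant end of the path, with C7-C8 at 1.84 Å (bond order 0.67).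

The next place to look is the saddle point itself. The transition state lies at 45% of the stretch of the path in which the bonds change, and judged by how far the bond changes have come, the transition state is central. The path has a single stage. And the one bond that breaks? C7-C8 reaches half of its change at 43% of the stretch of the path in which the bonds change.

How high is the saddle point? The calculation assigns it a 16.1 kcal/mol barrier in electronic energy above the minimum at the reactant end of the path at B3LYP-D3(BJ)/def2-SVP in the gas phase. Beside that figure we place a 21.1 kcal/mol barrier in electronic energy above the minimum at the reactant end of the path at ωB97M-V/def2-TZVP//B3LYP-D3(BJ)/def2-SVP in the gas phase.

Now the other side of the saddle point, with the same ring bond in view: at 96% of the stretch of the path in which the bonds change the electronic energy at B3LYP-D3(BJ)/def2-SVP in the gas phase is 2.8 kcal/mol above the minimum at the reactant end of the path, with C7-C8 at 2.51 Å (bond order 0.08). At 96% of that stretch the path is not yet at its end: the energy there lies 13.9 kcal/mol above the minimum at the product end of the path. The step has a reaction energy in electronic energy between the minima at the two ends of the path at B3LYP-D3(BJ)/def2-SVP in the gas phase that comes to -11.1 kcal/mol.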